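Which groups sit on or next to the reacting atoms of `CC(=O)[N-:1][N+:2](C)=[CH2:5].C1CC1[CH:3]=[CH2:8]>>CC(=O)[N:1]1[N:2](C)[CH2:5][CH2:8][C@@H:3]1C1CC1`? The step drawn here, read from left to right, is a 1,3-dipolar cycloaddition of an azomethine imine to an alkene.

In the azomethine imine `[CH2:5]=[N+:2](C)[N-:1]C(C)=O`, N1 carries an acetyl group and a formal negative charge. Its neighbour N2 carries a methyl group and a formal positive charge, and a double bond joins N2 to C5, a methylene end. In the alkene `[CH2:8]=[CH:3]C1CC1`, C3 carries a cyclopropyl ring and one hydrogen, and a double bond joins it to C8, the other methylene end.

Which bonds are new on the product side? C5-C8 forms and links the two methylene ends. N1-C3 forms and links the nitrogen bearing the acetyl group to the carbon bearing the cyclopropyl ring.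

Which bonds are gone? No pair of bonded atoms comes apart as drawn. C5-N2 drops to a single bond, and C8-C3 drops to a single bond.

What is the molecule on the product side? In `CC(=O)[N:1]1[C@@H:3](C2CC2)[CH2:8][CH2:5][N:2]1C`, N1, N2, C5, C8 and C3 make up a five-membered ring. Both nitrogens are formally neutral. C3 is a stereocentre, bonded to N1, C8, the cyclopropyl ring and one hydrogen, and it is drawn with one defined configuration.

The energies are electronic, in the gas phase; the two levels differ in how the energy is computed, not in the structures: the geometries are those of B3LYP-D3(BJ)/def2-SVP; by reaction energy is meant the difference between the separate, relaxed molecules of the two sides. From B3LYP-D3(BJ)/def2-SVP to ωB97M-V/def2-TZVP this step's reaction energy goes from -50.3 kcal/mol to -51.9 kcal/mol: a shift of -1.6 kcal/mol. In this class, with 238 steps counted, shifts run from -2.9 kcal/mol to -0.7 kcal/mol in eight cases of ten, with a median of -1.9 kcal/mol; among those counted, this step lies inside that span. On a further step of the class, the reaction energy at ωB97M-V/def2-TZVP is estimated as the one at B3LYP-D3(BJ)/def2-SVP less 1.9 kcal/mol, allowing 1.2 kcal/mol, that span's farthest reach from its median; what the margin covers is the shift's spread among the counted steps, not the error of either level. Applied to this step, the rule turns -50.3 kcal/mol into -52.2 kcal/mol (less 1.9 kcal/mol), against -51.9 kcal/mol at ωB97M-V/def2-TZVP; the two values lie 0.3 kcal/mol apart, inside the margin.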